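In `O=[C:7]1[CH:9]=[C:3](c2ccccc2)[C@H:8]1C(F)(F)F` four carbon atoms form a ring, and each of them carries something different. C7 bears the carbonyl oxygen. C9, its neighbour on one side, bears one hydrogen and is doubly bonded to C3, which bears the phenyl group. C8, the neighbour of C7 on the other side, bears the trifluoromethyl group and one hydrogen, and it has single bonds to C7 and C3. The step as drawn is `O=[C:7]1[CH:9]=[C:3](c2ccccc2)[C@H:8]1C(F)(F)F>>O=[C:7]=[CH:9]/[C:3](c1ccccc1)=[CH:8]/C(F)(F)F`.

Which bonds change from left to right? C7-C8 breaks, and the ring is lost with it. C7-C9 rises to a double bond, C3-C8 rises to a double bond, and C9-C3 drops to a single bond. The oxygen stays on C7, the phenyl group on C3 and the trifluoromethyl group on C8.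

As drawn, from left to right, this step is an electrocyclic ring opening of a cyclobutenone to a vinylketene.

Where do the geometries come from? The saddle point and the minima on both sides were optimised at B3LYP-D3(BJ)/def2-SVP. Each further level named here is a single point on those geometries.

What does each further level do to the barrier? The level is B3LYP-D3(BJ)/def2-SVP in the gas phase and the energies are given in electronic energy, unless something else is named; a barrier is counted from the reactant at its lowest located minimum. The first further level keeps the functional of the geometry's own level and has another basis set. Going from B3LYP-D3(BJ)/def2-SVP to B3LYP-D3(BJ)/6-31G(d)//B3LYP-D3(BJ)/def2-SVP, in electronic energy in the gas phase, moves the barrier, counted from the reactant at its lowest located minimum, by 0.3 kcal/mol, which counts as about the same. The second has another functional and another basis set. Going from B3LYP-D3(BJ)/def2-SVP to M06-2X/def2-TZVP//B3LYP-D3(BJ)/def2-SVP, in electronic energy in the gas phase, raises the barrier, counted from the reactant at its lowest located minimum, by 2.0 kcal/mol. The third has yet another functional, on the basis set of the geometry's own level. Going from B3LYP-D3(BJ)/def2-SVP to PBE0-D3(BJ)/def2-SVP//B3LYP-D3(BJ)/def2-SVP, in electronic energy in the gas phase, raises the barrier, counted from the reactant at its lowest located minimum, by 3.1 kcal/mol. The fourth has that functional again, on the basis set of the second. Going from B3LYP-D3(BJ)/def2-SVP to PBE0-D3(BJ)/def2-TZVP//B3LYP-D3(BJ)/def2-SVP, in electronic energy in the gas phase, raises the barrier, counted from the reactant at its lowest located minimum, by 1.3 kcal/mol.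

How high, then, is the barrier at each level? The barrier in electronic energy above the reactant at its lowest located minimum in the gas phase, always with the saddle point and the minima on both sides as optimised at B3LYP-D3(BJ)/def2-SVP, comes to 23.8 kcal/mol at B3LYP-D3(BJ)/def2-SVP, 24.1 kcal/mol at B3LYP-D3(BJ)/6-31G(d), 25.8 kcal/mol at M06-2X/def2-TZVP, 26.8 kcal/mol at PBE0-D3(BJ)/def2-SVP and 25.0 kcal/mol at PBE0-D3(BJ)/def2-TZVP.

What separates the two sides of the step, reactant and product, at these levels? The geometry's own level carries a reaction energy of 4.1 kcal/mol in electronic energy between the separate, relaxed molecules of the two sides at B3LYP-D3(BJ)/def2-SVP in the gas phase. For the first further level the calculation has a reaction energy of 5.4 kcal/mol in electronic energy between the separate, relaxed molecules of the two sides at B3LYP-D3(BJ)/6-31G(d)//B3LYP-D3(BJ)/def2-SVP in the gas phase. The second brings a reaction energy of 2.7 kcal/mol in electronic energy between the separate, relaxed molecules of the two sides at M06-2X/def2-TZVP//B3LYP-D3(BJ)/def2-SVP in the gas phase. The third has a reaction energy of 8.7 kcal/mol in electronic energy between the separate, relaxed molecules of the two sides at PBE0-D3(BJ)/def2-SVP//B3LYP-D3(BJ)/def2-SVP in the gas phase. The fourth closes the series with a reaction energy of 6.4 kcal/mol in electronic energy between the separate, relaxed molecules of the two sides at PBE0-D3(BJ)/def2-TZVP//B3LYP-D3(BJ)/def2-SVP in the gas phase.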